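Start at the reactant end of the path, where every bond stands as drawn, and accept nothing that the structures do not show. The reaction as drawn is `C[C:5]1(C)[O:8][CH:4]=[C:1]1c1ccc([N+](=O)[O-])cc1>>C[C:5](C)=[C:1](c1ccc([N+](=O)[O-])cc1)[CH:4]=[O:8]`. As drawn, from left to right, this step is a four-electron ring opening of a 2H-oxete.

Read the left side atom by atom. The ring has four members: O8, C4, C1 and C5. O8 is joined to C4 and to C5. C4 carries one hydrogen and is joined to C1 by the double bond of the ring. C1 carries the phenyl ring with the nitro group in the para position. C5 carries two methyl groups and is bonded to C1 as well as to O8.

Now the right side. The four-membered ring is gone. C5 and C1 are joined by a double bond, C1 still carries the nitrophenyl group, and C4 and O8 make up an aldehyde group. Read across the arrow: O8-C5 breaks, C1-C5 rises to a double bond, O8-C4 rises to a double bond and C4-C1 drops to a single bond.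

Energies and lengths along the way have to come from the calculation. Two conventions apply to them. Barriers are counted from the minimum at the reactant end of the path; unless something else is named they are given in electronic energy, in the gas phase, at B3LYP-D3(BJ)/def2-SVP. The bond orders are of Wiberg's kind, in the IAO basis and the charges are IAO charges.

Take O8-C5, the bond drawn as breaking. How long is it near the start of the stretch in which the bonds change, and what is the energy there? At 3% of the stretch of the path in which the bonds change the electronic energy at B3LYP-D3(BJ)/def2-SVP in the gas phase is 9.7 kcal/mol above the minimum at the reactant end of the path, with O8-C5 at 1.62 Å (bond order 0.81).

C5 is the atom with the two methyl groups, and O8 is the atom that ends up in the aldehyde group. What does O8-C5 look like further along? At 52% of that stretch the energy is 23.0 kcal/mol, with O8-C5 at 2.02 Å (bond order 0.49). At 52% of that stretch the path is not yet at its end: the energy there lies 40.4 kcal/mol above the minimum at the product end of the path. The calculation gives a reaction energy of -17.4 kcal/mol in electronic energy between the minima at the two ends of the path at B3LYP-D3(BJ)/def2-SVP in the gas phase.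

How high, then, is the barrier? The path carries a barrier in electronic energy above the minimum at the reactant end of the path at B3LYP-D3(BJ)/def2-SVP in the gas phase that comes to 23.6 kcal/mol. Beside it stands a barrier in electronic energy above the minimum at the reactant end of the path at ωB97M-V/def2-TZVP//B3LYP-D3(BJ)/def2-SVP in the gas phase that comes to 27.6 kcal/mol.

Where on the path does the transition state stand? The transition state lies at 63% of the stretch of the path in which the bonds change. And at what point is O8-C5 half changed? O8-C5 is half changed at 55% of that stretch. How far has the bond change come at the transition state? Judged by how far the bond change has come at the transition state, 61% (under 40% early, over 60% late), the transition state is late; the per cent of the stretch says where it lies on the way, which is another measure.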